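`n1(cc(F)c([nH]c1=O)=O)CC[C@@]1(CC)OC([C:9](C1)=[CH2:5])=O.F[C:3](F)F`

A: At the transition state, how far is C3 from C5?

B: Put the structures down before we answer that.

A: The reaction is `n1(cc(F)c([nH]c1=O)=O)CC[C@@]1(CC)OC([C:9](C1)=[CH2:5])=O.F[C:3](F)F>>F[C:3](F)(F)[CH2:5][C:9]1C[C@](OC1=O)(CCn1cc(F)c([nH]c1=O)=O)CC`.

B: Which bonds change as drawn?

A: One new bond forms, C5-C3, between the carbon of the trifluoromethyl radical and the terminal carbon of the alkene. As drawn, no bond breaks. C5-C9 falls to a single bond, and in the product C9 carries the unpaired electron.

B: The step is an attack of a carbon radical on the methylene carbon of an alkene that bears a carbonyl group.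

A: The substrate holds a five-membered ring with an ester group in it.

B: And the neighbours of the reacting atoms?

A: C5 bears two hydrogens. C9 lies in that ring, bonded to a ring methylene and to the carbonyl carbon. C3 bears three fluorines. The ethyl group and the long side chain stand on a ring carbon that has no bond to C9.

B: What does the alkene look like in the reactant?

A: The computation shows C5-C9 at 1.32 Å in the path's first minimum.

B: And at the transition state, how long are the two bonds?

A: The computed structure shows C5-C3 of length 2.50 Å at the saddle, with C5-C9 at 1.33 Å in the transition structure.

B: What do the same two bonds measure on the other side?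

A: Here we have C5-C3 at 1.51 Å at the product end of the path, with C5-C9 measuring 1.48 Å at the product end.

B: How high is the barrier, and where does the step finish?

A: For the energies, counting starts at the complex of both partners, in gas-phase free energy (298 K and 1 atm, low modes after Grimme). Energies and structures were obtained with the neural network potential OrbMol v2. The step has a barrier that comes to 2.6 kcal/mol. The barrier starts from one conformer and arrangement of the partners, and a lower one may exist.

B: And the balance of the step?

A: Here the computation gives a -39.6 kcal/mol reaction energy between the path's two minima. The potential imitates ωB97M-V in def2-TZVPD.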